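`F[Si:2](F)(F)[CH2:3]/[CH:5]=[CH:7]/Oc1ccccc1`

Let us begin with what both reactions share. A trifluorosilyl group sits on the methylene end, C3, of a three-carbon chain whose double bond lies between C5 and C7, and it moves across that chain to C7. We draw the phenoxy member on the board: `F[Si:2](F)(F)[CH2:3]/[CH:5]=[CH:7]/Oc1ccccc1>>F[Si:2](F)(F)[C@@H:7](Oc1ccccc1)[CH:5]=[CH2:3]`. Si2-C7 forms and Si2-C3 breaks, while C5-C7 drops to a single bond and C3-C5 rises to a double bond. The 3-pyridyl member starts from `F[Si](F)(F)C/C=C/c1cccnc1` and ends at `C=C[C@H](c1cccnc1)[Si](F)(F)F`, with the same atoms reacting.

What we change is the group on C7: a phenoxy group in one member, a 3-pyridyl group in the other. That group stands directly on an atom that gains a bond, the atom where Si2 arrives. We put our questions on the board. How high is each barrier? What do Si2-C7 and Si2-C3 look like at each transition state? Where does each step end?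

A word on the energies: energies are given in electronic energy at ωB97M-V/def2-TZVP//B3LYP-D3(BJ)/def2-SVP in the gas phase, unless something else is named, and a barrier is counted from the reactant at its lowest located minimum. Now we set the members side by side: going from the 3-pyridyl member to the phenoxy member raises the barrier in electronic energy above the reactant at its lowest located minimum at ωB97M-V/def2-TZVP//B3LYP-D3(BJ)/def2-SVP in the gas phase by 2.9 kcal/mol, from 48.0 kcal/mol to 50.9 kcal/mol.

We turn to the transition states, and for the bonds, bond orders are Wiberg bond orders in the IAO basis, at B3LYP-D3(BJ)/def2-SVP. Our group stands on C7. The bond to ask about next is Si2-C7, with Si2-C3 beside it. How long are they? Si2-C7 at the transition state of the phenoxy member, 2.15 Å, is shorter than Si2-C3, 2.23 Å. Si2-C3 at the transition state of the 3-pyridyl member, 2.23 Å, is longer than Si2-C7, 2.18 Å. Across the pair, the two members are about the same in the Si2-C7 distance, the Si2-C3 distance, the share of its change in bond order that Si2-C7 has made and the share of its change in bond order that Si2-C3 has made, all at the transition state.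

Which of the two bonds to silicon has come further within each member? At the transition state of the phenoxy member, Si2-C3 is further along than Si2-C7, and Si2-C3 is further along than Si2-C7 at the transition state of the 3-pyridyl member. As for the place on the path, the transition state is central in both members.

Where does each step end? The reaction energy in electronic energy between the reactant and the product, each at its lowest located minimum at ωB97M-V/def2-TZVP//B3LYP-D3(BJ)/def2-SVP in the gas phase for the 3-pyridyl member, 5.5 kcal/mol, is lower than that for the phenoxy member, 7.6 kcal/mol.

We close the board with the barriers from the geometry optimisation itself: the barrier in electronic energy above the reactant at its lowest located minimum at B3LYP-D3(BJ)/def2-SVP in the gas phase for the phenoxy member, 50.8 kcal/mol, is higher than that for the 3-pyridyl member, 47.6 kcal/mol.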